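In `C[Si](C)(C)C[C:1](=[O:4])/[CH:7]=[CH:9]\[O:5][SiH3:8]>>C[Si](C)(C)C/[C:1]([O:4][SiH3:8])=[CH:7]/[CH:9]=[O:5]`, the reacting silicon Si8 bears three hydrogens and is bonded to O5, O5 is bonded to the alkene carbon C9, and the carbonyl carbon C1 bears O4 as its oxygen. As drawn, from left to right, this step is a 1,5-shift of a silyl group between the two oxygens of a silyl enol ether of a 1,3-dicarbonyl compound.

The reactant is a neutral open-chain molecule, and five of its atoms form an unbroken chain from one oxygen to the other: O4, C1, C7, C9 and O5. The two alkene carbons C7 and C9 each bear one hydrogen, and the C7-C9 double bond is drawn with C1 and O5 on the same side. Beyond O4 and C7, the carbonyl carbon C1 bears a methylene group, and that methylene carries a trimethylsilyl group. The molecule therefore holds two silicon atoms, but the silicon of the trimethylsilyl group is not a reacting atom, and none of its bonds stands among those that change. The two oxygens also have different surroundings as drawn: the carbon of O4 bears the trimethylsilylmethyl group, while the carbon of O5 bears a hydrogen.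

One bond forms, one breaks, and four change their order. O4-Si8 forms and O5-Si8 breaks. C1-C7 rises to a double bond, and C7-C9 drops to a single bond. O4-C1 drops to a single bond, and C9-O5 rises to a double bond.

The product `C[Si](C)(C)C/[C:1](=[CH:7]/[CH:9]=[O:5])[O:4][SiH3:8]` is likewise neutral and is an isomer of the reactant. New in it are the silyl enol ether at C1, where O4 now bears Si8, and the aldehyde at C9, which bears O5 as its carbonyl oxygen. Across the new C1-C7 double bond, O4 and C9 are drawn on the same side.

Both barriers count from the reactant at its lowest located minimum, at B3LYP-D3(BJ)/def2-SVP, with geometries and harmonic frequencies of that level, as an ideal gas at 298.15 K and 1 atm; in this class one molecule passes through the saddle point. The Gibbs free energy of activation is the electronic barrier plus the changes in zero-point energy and thermal enthalpy, plus the entropy term, which is minus the temperature times the change in entropy. 4.5 kcal/mol in electronic energy, 5.9 kcal/mol in free energy: a correction of +1.4 kcal/mol. The entropy term alone comes to +2.1 kcal/mol: a single molecule keeps its translation and nearly all its rotation on the way to the saddle point. In the 106 reactions counted for this class the median correction is +1.2 kcal/mol, four in five from +0.4 kcal/mol to +2.2 kcal/mol; here it lies inside that range. Adding 1.2 kcal/mol to the electronic barrier of each of these reactions gave the one in free energy to within 1.0 kcal/mol in at least four cases in five: the margin to keep. Here: 5.7 kcal/mol by the sum, 5.9 kcal/mol by the calculation: 0.2 kcal/mol apart, inside the margin.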